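`CC[C@@H:2]1[CH:8]=[CH:4][CH2:5][N:7]=[N:9]1`

An ethyl group sits on C2, the one ring carbon that bears a substituent; C2 also carries one hydrogen and is a stereocentre. Across the ring stands C5, a plain methylene with two hydrogens. On one side, C2 and C5 are linked through C8 and C4, which share a double bond and carry one hydrogen each. On the other side they are linked through the two nitrogens: N9 is attached to C2, N7 to C5, and N7 and N9 share a double bond. Neither nitrogen bears a hydrogen or a substituent. The ring has six members.

The step as drawn is `CC[C@@H:2]1[CH:8]=[CH:4][CH2:5][N:7]=[N:9]1>>CC/[CH:2]=[CH:8]/[CH:4]=[CH2:5].[N:7]#[N:9]`. As drawn, from left to right, this step is a retro-Diels-Alder loss of dinitrogen from a 3,6-dihydropyridazine to a diene.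

Two ring bonds break, C2-N9 and C5-N7, one at each end of the nitrogen pair. N7-N9 rises to a triple bond, and the two nitrogens leave as a separate molecule of dinitrogen. The four ring carbons stay joined as an open chain that runs C2, C8, C4, C5. In that chain C2-C8 rises to a double bond, C4-C5 rises to a double bond, and C8-C4 drops to a single bond. C5 now ends the chain as a terminal methylene. C2 bears its ethyl group and its hydrogen on a double bond drawn with the E geometry, and it is a stereocentre no longer.

Counted from the reactant at its lowest located minimum: electronic energies, gas phase, geometries from B3LYP-D3(BJ)/def2-SVP throughout. At B3LYP/def2-SVP this step's barrier is 8.2 kcal/mol, at B3LYP-D3(BJ)/def2-SVP 8.4 kcal/mol: a move by +0.2 kcal/mol. That move has a median of -0.2 kcal/mol in its class (326 steps computed alike) and runs from -0.8 kcal/mol to +0.4 kcal/mol in eight of ten: this step lies inside that span. Between B3LYP/def2-SVP and B3LYP-D3(BJ)/def2-SVP the class's median move is small, -0.2 kcal/mol: on a next step of this class computed alike it is the allowance that counts: 0.6 kcal/mol around the barrier at B3LYP/def2-SVP with the median added, as in eight of ten or more of these steps. On this step itself 8.2 kcal/mol with the median added gives 8.0 kcal/mol, 0.4 kcal/mol from the 8.4 kcal/mol at B3LYP-D3(BJ)/def2-SVP: within that allowance.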